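What barrier and what transition state belong to the step `[CH:5]#[CH:3].C[B:6](Cl)[Cl:7]>>C[B:6](Cl)/[CH:5]=[CH:3]\[Cl:7]`?

The forecaster could see the structures, the bonds that change, the level, the medium and the question asked; it could see no number of the calculation, neither an energy nor a length nor a charge. As drawn, from left to right, this step is a haloboration of an alkyne, boron and the halogen adding to one side over four centres. Partner A is `[CH:5]#[CH:3]`, which bears C3 and C5, and partner B is `C[B:6](Cl)[Cl:7]`, which bears B6 and Cl7. The drawing tells the rest of what is visible. B6 stays bonded to its methyl group and to its other chlorine, while Cl7 moves from B6 to C3. C5-B6 forms, C3-Cl7 forms and B6-Cl7 breaks. The triple bond between C3 and C5 in partner A appears in the product as a double bond, with B6 and Cl7 drawn on the same side of it.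

From these structures the forecaster pictured one cyclic transition state holding B6, Cl7, C3 and C5. It reasoned that boron would act as the electrophile through its empty p orbital and engage the triple bond at C5, while Cl7 would migrate to C3. The forecaster thought that the methyl group on boron would weaken it as a Lewis acid, and that the barrier should go up for that reason. It assumed that the bent geometry of the four centres and the migration of a heavy halogen would each carry a cost. The forecaster reasoned that bringing two molecules together would add a loss of entropy on top. The forecaster inferred a figure for the barrier from these costs. At the saddle point the forecaster expected B6-Cl7 to be stretched beyond its normal length. It reasoned that C3-Cl7 would still be long because the transfer of chlorine would trail the attack of boron. The forecaster judged the transition state to be central from the overall progress of the bond changes.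

The calculation now takes these points in turn. The path runs in one stage. The geometry comes first, bond by bond. The new bond to boron has C5-B6 measuring 1.72 Å at the transition state, with C5-B6 measuring 1.55 Å at the product end of the path. For the new bond to chlorine the path shows C3-Cl7 measuring 1.74 Å, with C3-Cl7 measuring 2.44 Å at the transition state. The forecast of 2.45 Å for C3-Cl7 came out 0.01 Å too long, which counts as a hit. For the bond that breaks, the optimised structures have B6-Cl7 measuring 1.77 Å at the reactant end of the path and then B6-Cl7 measuring 1.97 Å at the transition state. The forecast of 2.08 Å for B6-Cl7 came out 0.11 Å too long, which counts as a hit. As for the two bonds at Cl7, along the path C3-Cl7 and B6-Cl7 change together.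

How far have the bonds come by that point? Charges are IAO charges and bond orders are Wiberg bond orders in the IAO basis, at B3LYP-D3(BJ)/def2-SVP. The saddle point carries a bond order of 0.62 for C5-B6 at the transition state, a bond order of 0.25 for C3-Cl7 and a bond order of 0.77 for B6-Cl7. The bond between the two carbons stands at a bond order of 2.27 for C5-C3. C5-B6 has covered 58% of the way to its product bond order, and C3-Cl7 has covered 23% of the way to its product bond order. In the same reckoning, B6-Cl7 has covered 36% of the way to its product bond order. At the transition state, B6-Cl7 is less advanced than C5-B6. Over the whole set, the three forming and breaking bonds have made 39% of their change in bond order on average at the transition state, and the path has a synchronicity of 0.76 at the transition state. The blind forecast that the transition state would be central does not hold: the saddle point is early.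

Where does the charge go on the way to the saddle point? Between the two reacting molecules, partner A has given up 0.27 e of charge at the transition state, and partner B has taken up 0.27 e of charge at the transition state. The carbon that receives chlorine shows a charge of -0.19 e on C3 at the reactant end of the path and then a charge of 0.03 e on C3 at the transition state. The migrating chlorine shows a charge of -0.07 e on Cl7 at the reactant end of the path and then a charge of -0.19 e on Cl7 at the transition state.

With the geometry and the charges in hand, the energies remain. What follows is free energy (low modes after Grimme, 1 M) at ωB97M-V/def2-TZVP on geometries from B3LYP-D3(BJ)/def2-SVP in the gas phase wherever nothing else is named, with each barrier counted from the separated molecules. For the step as a whole, the calculation has a reaction energy of -6.0 kcal/mol in free energy (low modes after Grimme, 1 M) between the separate, relaxed molecules of the two sides at ωB97M-V/def2-TZVP//B3LYP-D3(BJ)/def2-SVP in the gas phase. The electronic climb to the saddle point splits into the distortion of each partner and the interaction between them. The 12.0 kcal/mol of electronic energy to distort partner A, the 26.3 kcal/mol of electronic energy to distort partner B and the electronic interaction energy of -21.6 kcal/mol between them add up to the barrier of 16.7 kcal/mol in electronic energy above the separated molecules at B3LYP-D3(BJ)/def2-SVP in the gas phase. The electronic distortion energy of partner B at B3LYP-D3(BJ)/def2-SVP in the gas phase, 26.3 kcal/mol, is larger than that of partner A, 12.0 kcal/mol.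

The next question is what a surrounding medium does to the barrier. Going from the gas phase to the SMD (solvation model based on density) continuum model of toluene at B3LYP-D3(BJ)/def2-SVP, in electronic energy, lowers the barrier, counted from the separated molecules, by 1.9 kcal/mol. Going from the gas phase to the SMD (solvation model based on density) continuum model of acetonitrile at B3LYP-D3(BJ)/def2-SVP, in electronic energy, lowers the barrier, counted from the separated molecules, by 3.3 kcal/mol.

The last question is the barrier in free energy, here across five levels of calculation. The barrier in free energy (low modes after Grimme, 1 M) above the separated molecules in the gas phase, always with the saddle point and the minima on both sides as optimised at B3LYP-D3(BJ)/def2-SVP, comes to 26.4 kcal/mol at B3LYP-D3(BJ)/def2-SVP, 29.8 kcal/mol at B3LYP/6-31G(d), 24.5 kcal/mol at B3LYP-D3(BJ)/6-31G(d), 25.2 kcal/mol at PBE0-D3(BJ)/def2-TZVP and 29.7 kcal/mol at ωB97M-V/def2-TZVP. The blind forecast of 21.0 kcal/mol for the barrier in free energy (low modes after Grimme, 1 M) above the separated molecules at ωB97M-V/def2-TZVP//B3LYP-D3(BJ)/def2-SVP in the gas phase came out 8.7 kcal/mol too low.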